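Student: My two molecules can close a new six-membered ring by an endo path or an exo path; how high is each barrier, and how far apart do they lie?

Tutor: Let us start with the drawings. The diene, `FC(F)(F)/[CH:5]=[CH:2]/[CH:6]=[CH2:4]`, is a chain of four carbons. C4 at one end is a plain methylene end, with no substituent on it, and C5 at the other end carries the trifluoromethyl group. Between them stand C6 and C2, each bearing one hydrogen. The partner, `O=C1N(C2CC2)C(=O)[CH:9]=[CH:3]1`, is a ring in which C3 and C9 stand side by side. Each of these two is bonded to a carbonyl carbon, and the two carbonyl carbons are joined through a nitrogen that carries the cyclopropyl group. The groups on C3 and C9 are the same; those on C4 and C5 differ.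

Now the bonds. C4-C3 forms and C5-C9 forms. C4-C6 drops to a single bond, C2-C5 drops to a single bond, C3-C9 drops to a single bond, and C6-C2 rises to a double bond. Count the reacting atoms around the ring at the transition state: C4, C3, C9, C5, C2 and C6, a ring of six atoms. In the product, the trifluoromethyl group stands on a ring carbon bonded to C9, and C4 is a ring methylene bonded to C3.

Both paths change exactly these bonds. The fork lies in the name: the exo path ends at `O=C1[C@H:9]2[C@H:5](C(F)(F)F)[CH:2]=[CH:6][CH2:4][C@H:3]2C(=O)N1C1CC1` and the endo path ends at `O=C1[C@@H:9]2[C@@H:3]([CH2:4][CH:6]=[CH:2][C@@H:5]2C(F)(F)F)C(=O)N1C1CC1`. The labelled drawings of these two products carry opposite configuration at C5.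

Before any energy, here is what a forecaster reasoned from the structures. The forecaster reasoned that the endo arrangement would bring the carbonyl carbons into contact with C2 and C6 and that this contact would stabilize that transition state. The forecaster argued that repulsion between the fluorine lone pairs and the carbonyl oxygens would raise the endo barrier. The forecaster judged that the contact would outweigh the repulsion only modestly. The forecaster expected that the two barriers would lie close and that the endo path would keep a small advantage.

What follows is electronic energy at ωB97M-V/def2-TZVP on geometries from B3LYP-D3(BJ)/def2-SVP in the gas phase wherever nothing else is named, with each barrier counted from the separated molecules. On the direction of the gap, the blind forecast that the endo path would have the lower barrier holds: the barrier in electronic energy above the separated molecules at ωB97M-V/def2-TZVP//B3LYP-D3(BJ)/def2-SVP in the gas phase on the endo path, 13.3 kcal/mol, is lower than that on the exo path, 17.8 kcal/mol. The blind forecast of 1.2 kcal/mol for the gap by which the endo path would lie below the other, both barriers taken in electronic energy above the separated molecules at ωB97M-V/def2-TZVP//B3LYP-D3(BJ)/def2-SVP in the gas phase, came out 3.3 kcal/mol too small.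

Between the two paths, the barrier in electronic energy above the separated molecules at ωB97M-V/def2-TZVP//B3LYP-D3(BJ)/def2-SVP in the gas phase of the exo path lies 4.5 kcal/mol above that of the endo path. The endo path is favoured over the exo path, of the paths computed.

Next, how do the two transition states compare in their bonds and charges? To read them, keep one convention in mind: bond orders are Wiberg bond orders in the IAO basis and charges are IAO charges, at B3LYP-D3(BJ)/def2-SVP. How far along is each path when it reaches its transition state? The transition state is early in both paths. Within the endo path, C4-C3 and C5-C9 are about equally far along at the endo transition state. The two paths are about the same in the mean share of their change in bond order that the two forming bonds have made, the charge on C4, the charge on C5, the charge on C3, the charge on C9 and the synchronicity, all at the transition state.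

Now go to the far end of each path, where the relaxed product is set against the separate starting molecules. The reaction energy in electronic energy between the separate, relaxed molecules of the two sides at ωB97M-V/def2-TZVP//B3LYP-D3(BJ)/def2-SVP in the gas phase on the endo path, -48.1 kcal/mol, is higher than that on the exo path, -52.0 kcal/mol.

The last pair of numbers belongs to the method that supplied the geometries. The barrier in electronic energy above the separated molecules at B3LYP-D3(BJ)/def2-SVP in the gas phase on the endo path, 5.5 kcal/mol, is lower than that on the exo path, 10.1 kcal/mol.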